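`CC(=O)OC[C:7](COC(C)=O)=[C:4]=O.C[C:5]#[CH:3]`

Two bonds have to be made, C7-C3 and C4-C5, and you can read them from the reaction as drawn: `CC(=O)OC[C:7](COC(C)=O)=[C:4]=O.C[C:5]#[CH:3]>>CC(=O)OC[C:7]1(COC(C)=O)[C:4](=O)[C:5](C)=[CH:3]1`.

The step drawn here, read from left to right, is a [2+2] cycloaddition of a ketene with an alkyne to a cyclobutenone.

What are you looking at on the left? The ketene `CC(=O)OC[C:7](=[C:4]=O)COC(C)=O` has C7 double-bonded to C4, and C4 carries its oxygen by a second double bond. At C7 sit two identical arms, each a methylene carrying an acetate ester. The alkyne `[CH:3]#[C:5]C` is propyne, with C5 and C3 joined by a triple bond.

Which end of the alkyne pairs with which ketene carbon? C3, the end that bears a hydrogen, is the partner of C7, and C5, the end that bears the methyl group, is the partner of C4.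

And what is lost? No pair of atoms comes apart outright. Each of the two multiple bonds gives up one of its bonds: C7-C4 drops to a single bond, and C5-C3, a triple bond on the left, is a double bond on the right.

Does any atom leave? Every atom of the two reactants stands in the one product, `CC(=O)OC[C:7]1(COC(C)=O)[CH:3]=[C:5](C)[C:4]1=O`, a molecule with a ring of four carbon atoms. In that ring, C7 has four single bonds to carbon, and C4 is the ketone carbon, joined to C7 and C5.

The class is one in which two molecules become one; everything here is at B3LYP-D3(BJ)/def2-SVP in the gas phase, the geometries and harmonic frequencies too; for both reaction energies the reactant side's energy is taken off the product side's: a difference between the separate, relaxed molecules of the two sides. This step's reaction energy: -44.5 kcal/mol in electronic energy, -40.7 kcal/mol with zero-point energy; the correction is +3.8 kcal/mol. Zero-point energy is what vibrations hold even at absolute zero; where two molecules join, part of their translation and rotation turns into new vibrations, which add to the product side's zero-point energy. Across all classes, over 22,029 computed steps in which two molecules become one (none larger than 28 non-hydrogen atoms), the corrections have their median at +4.5 kcal/mol; +3.4 kcal/mol to +5.6 kcal/mol holds four in five; without a class to go by, the estimate is the electronic reaction energy plus 4.5 kcal/mol, give or take 1.1 kcal/mol. That margin comes from the classes counted, most of them cycloadditions, and holds less often outside them. The 76 steps counted for this class have their median correction at +4.0 kcal/mol, and four in five of the corrections lie between +3.5 kcal/mol and +5.2 kcal/mol; this step lies inside that range. The reaction energy with zero-point energy of a further step of this class is estimated by its electronic reaction energy plus 4.0 kcal/mol, the margin being 1.2 kcal/mol, as far as that range reaches from the median; it is the correction's spread that the margin measures: how accurate the reaction energy is at this level is another matter. Here the rule by the count of molecules yields -40.0 kcal/mol and the calculation -40.7 kcal/mol: a gap of 0.7 kcal/mol, inside that rule's margin of 1.1 kcal/mol. Worked with the class's median, -44.5 kcal/mol plus 4.0 kcal/mol comes to -40.5 kcal/mol, 0.2 kcal/mol from the computed -40.7 kcal/mol, inside the class's margin of 1.2 kcal/mol; of the two the class's rule lands nearer.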